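`COC(=O)[N-:1]/[N+:5](C)=[N:3]/C.O=[N+]([O-])[CH:2]=[CH2:7]>>COC(=O)[N:1]1[N:5](C)[N:3](C)[CH2:7][C@@H:2]1[N+](=O)[O-]`

`C/[N:3]=[N+:5](\C)[N-:1]C.O=[N+]([O-])[CH:2]=[CH2:7]>>C[N:3]1[N:5](C)[N:1](C)[C@@H:2]([N+](=O)[O-])[CH2:7]1`

The two reactions drawn here belong to one class: read from left to right, each is a 1,3-dipolar cycloaddition of an azimine to an alkene.

One group is all that changes between the two: N1 carries a methoxycarbonyl group in the methoxycarbonyl member and a methyl group in the methyl member. The rest of the azimine is the same in both: a chain of three nitrogens, N1, N5 and N3, with a methyl group on the middle atom N5 and another on N3. As drawn, N1 holds the negative charge, N5 holds the positive one, and N3-N5 is a double bond. The partner in both members is nitroethene, with the nitro group on C2 and a bare methylene end at C7. Two new bonds are needed: N3-C7 forms at one end of the nitrogen chain and N1-C2 forms at the other. No bond is drawn as breaking. N3-N5 drops to a single bond, and C7-C2 drops to a single bond. The changed group sits directly on a reacting atom, N1, which gains the bond to C2. Each product is a saturated five-membered ring of N1, N5, N3, C7 and C2, with N1 and N5 now uncharged. The nitro group stays on C2, and the group on N1 stays there too.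

The two barriers have the same kind of zero: the separated molecules; both levels use one set of geometries, optimised at B3LYP-D3(BJ)/def2-SVP; a gap is called only where it is larger than 1.0 kcal/mol; every barrier below is an electronic energy in the gas phase.

At M06-2X/def2-TZVP the calculation gives 7.2 kcal/mol for the methoxycarbonyl member and 9.9 kcal/mol for the methyl member; between the two lies a gap of 2.7 kcal/mol, the methoxycarbonyl member being the lower.

At ωB97M-V/def2-TZVP the barrier is 7.6 kcal/mol for the methoxycarbonyl member and 11.2 kcal/mol for the methyl member; between the two lies a gap of 3.6 kcal/mol, the methoxycarbonyl member being the lower.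

Between M06-2X/def2-TZVP and ωB97M-V/def2-TZVP the two barriers move by +0.4 kcal/mol (the methoxycarbonyl member) and +1.3 kcal/mol (the methyl member); the gap between the two, counted as the methyl member's barrier less the methoxycarbonyl member's, changes from +2.7 kcal/mol to +3.6 kcal/mol, by 0.9 kcal/mol.

Among 210 counted pairs that 168 reactions of the class form, a gap moves by 0.2 kcal/mol in the median where a barrier moves by 0.5 kcal/mol (sizes alone), and by 0.5 kcal/mol or less in eight pairs of ten; of the 139 pairs whose gap is called at M06-2X/def2-TZVP, the order at ωB97M-V/def2-TZVP is the same in 128, the reverse in none and too close to call in 11; this pair is among those counted.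

With a further pair of the class in view, the gap at M06-2X/def2-TZVP stands for the gap at ωB97M-V/def2-TZVP, give or take 0.5 kcal/mol in eight cases of ten; a single barrier is another matter: its median move, 0.5 kcal/mol, is at least twice the gap's, 0.2 kcal/mol; these numbers leave aside how near either level comes to the truth.

Worked on this pair: a move of 0.9 kcal/mol, beyond the allowance of 0.5 kcal/mol; the order of the two holds, with the methoxycarbonyl member the lower at M06-2X/def2-TZVP as at ωB97M-V/def2-TZVP.

How often such an estimate holds was counted on some computed cases of the class; for further cases it may hold less often.

The members are compared by their exo transition states, and the endo ones are left out.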